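One bond has to be made and one broken in `C[C:1]([CH3:8])=[CH:7][C-:4](C)[N+:9]#[C:3]c1ccc(Br)cc1>>C[C:1](=[CH2:8])/[CH:7]=[C:4](C)\[N:9]=[CH:3]\c1ccc(Br)cc1`: H8-C3 forms and H8-C8 breaks. Take your pencil and follow H8. On the left it sits on C8, a methyl carbon attached to C1. On the right it sits on C3, the carbon that carries the bromine-bearing ring. Which atoms lie between them? C8, C1, C7, C4, N9 and C3 stand in a row, so H8 travels from one end of a chain of six atoms to the other.

What happens along that chain? C8-C1 rises to a double bond, C7-C4 rises to a double bond, C1-C7 drops to a single bond, and N9-C3 drops from a triple to a double bond. The left side carries a formal minus charge on C4 and a formal plus charge on N9, and the right side carries no formal charge. The step drawn here, read from left to right, is a [1,6] shift of hydrogen from a methyl group, cis to the dipole on the far carbon of the vinyl group, to the nitrile carbon of a C-vinyl nitrile ylide, giving a 2-azatriene.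

The saddle point and the minima on both sides were optimised at B3LYP-D3(BJ)/def2-SVP, and each other level you meet here is a single point on those geometries. That leaves two open questions. How high is the barrier at each level, and how far does each number differ from the one at the geometry's own level? One convention comes in here: unless the sentence names something else, read every energy as electronic energy at B3LYP-D3(BJ)/def2-SVP in the gas phase and every barrier as measured from the reactant at its lowest located minimum.

Begin with a barrier that comes to 10.4 kcal/mol above the reactant at its lowest located minimum, in electronic energy at B3LYP-D3(BJ)/def2-SVP in the gas phase. Change the basis set and the calculation has a barrier that comes to 11.8 kcal/mol above the reactant at its lowest located minimum, in electronic energy at B3LYP-D3(BJ)/def2-TZVP//B3LYP-D3(BJ)/def2-SVP in the gas phase. Next comes a barrier that comes to 13.6 kcal/mol above the reactant at its lowest located minimum, in electronic energy at M06-2X/6-31G(d)//B3LYP-D3(BJ)/def2-SVP in the gas phase. The fourth barrier in the series is a barrier that comes to 14.2 kcal/mol above the reactant at its lowest located minimum, in electronic energy at ωB97M-V/def2-TZVP//B3LYP-D3(BJ)/def2-SVP in the gas phase.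

Now look at the far end of the step, with the former H8 on C3. Start with a -25.2 kcal/mol reaction energy between the reactant and the product, each at its lowest located minimum, in electronic energy at B3LYP-D3(BJ)/def2-SVP in the gas phase. Then comes a -25.5 kcal/mol reaction energy between the reactant and the product, each at its lowest located minimum, in electronic energy at B3LYP-D3(BJ)/def2-TZVP//B3LYP-D3(BJ)/def2-SVP in the gas phase. The third single-point series brings a -27.5 kcal/mol reaction energy between the reactant and the product, each at its lowest located minimum, in electronic energy at M06-2X/6-31G(d)//B3LYP-D3(BJ)/def2-SVP in the gas phase. The series closes with a -27.0 kcal/mol reaction energy between the reactant and the product, each at its lowest located minimum, in electronic energy at ωB97M-V/def2-TZVP//B3LYP-D3(BJ)/def2-SVP in the gas phase.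

Back to the saddle point, then, and to your second question. Set each single point against the level of the geometry, in the order you have just walked through. Take the first one: in electronic energy in the gas phase, the change from B3LYP-D3(BJ)/def2-SVP to B3LYP-D3(BJ)/def2-TZVP//B3LYP-D3(BJ)/def2-SVP raises the barrier, counted from the reactant at its lowest located minimum, by 1.4 kcal/mol. For the second, in electronic energy in the gas phase, the change from B3LYP-D3(BJ)/def2-SVP to M06-2X/6-31G(d)//B3LYP-D3(BJ)/def2-SVP raises the barrier, counted from the reactant at its lowest located minimum, by 3.2 kcal/mol. And for the third, in electronic energy in the gas phase, the change from B3LYP-D3(BJ)/def2-SVP to ωB97M-V/def2-TZVP//B3LYP-D3(BJ)/def2-SVP raises the barrier, counted from the reactant at its lowest located minimum, by 3.8 kcal/mol.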